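The starting material is `CC(=C=O)C/C=C/N`, and with labels on the reacting atoms it reads `C[C:4](C/[CH:3]=[CH:1]/N)=[C:7]=O`. Two groups matter. One is the ketene: C4 is double-bonded to C7, and C7 carries the oxygen. C4 also holds a methyl group and a methylene group. The other is the alkene C3 to C1, with an amino group sitting directly on C1. The methylene group is the only link between C4 and C3, so ketene and alkene belong to the same chain and have a single carbon between them.

The product is `C[C:4]12C[CH:3]1[CH:1](N)[C:7]2=O`. Two new bonds are drawn in it. C4-C3 forms, and with the methylene carbon this closes a three-membered ring. C1-C7 forms, and C4, C3, C1 and C7 become a four-membered ketone ring that shares the C4-C3 edge with the small ring. C4-C7 drops to a single bond. C1-C3 drops to a single bond. The carbonyl oxygen stays on C7 and the amino group stays on C1, next to the carbonyl carbon. At the saddle point the reacting atoms form a ring of four atoms.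

How high is the climb to that saddle point, and does the bicyclic ketone end up above or below the open chain? A word on conventions before any energy: unless something else is named, an energy here is an electronic energy at B3LYP-D3(BJ)/def2-SVP in the gas phase, and a barrier is counted from the minimum at the reactant end of the path. The saddle point and the minima on both sides were optimised at B3LYP-D3(BJ)/def2-SVP, and the other levels are single points on those geometries.

For the climb, the calculation gives a barrier in electronic energy above the minimum at the reactant end of the path at B3LYP-D3(BJ)/def2-SVP in the gas phase that comes to 27.9 kcal/mol. For the balance between the two ends it gives a reaction energy of 7.5 kcal/mol in electronic energy between the minima at the two ends of the path at B3LYP-D3(BJ)/def2-SVP in the gas phase.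

How much do these numbers move at another level? Taking the next level in turn, the calculation gives a barrier in electronic energy above the minimum at the reactant end of the path at M06-2X/def2-TZVP//B3LYP-D3(BJ)/def2-SVP in the gas phase that comes to 30.3 kcal/mol. As for the shift, set against B3LYP-D3(BJ)/def2-SVP, M06-2X/def2-TZVP//B3LYP-D3(BJ)/def2-SVP raises the barrier, counted from the minimum at the reactant end of the path, by 2.4 kcal/mol, both in electronic energy in the gas phase. Between the two ends this level gives a reaction energy of 3.7 kcal/mol in electronic energy between the minima at the two ends of the path at M06-2X/def2-TZVP//B3LYP-D3(BJ)/def2-SVP in the gas phase.

What about the third level? There the calculation gives a barrier in electronic energy above the minimum at the reactant end of the path at ωB97M-V/def2-TZVP//B3LYP-D3(BJ)/def2-SVP in the gas phase that comes to 29.3 kcal/mol. As for the shift, set against B3LYP-D3(BJ)/def2-SVP, ωB97M-V/def2-TZVP//B3LYP-D3(BJ)/def2-SVP raises the barrier, counted from the minimum at the reactant end of the path, by 1.4 kcal/mol, both in electronic energy in the gas phase. For the ring closure as a whole, the calculation gives a reaction energy of 3.0 kcal/mol in electronic energy between the minima at the two ends of the path at ωB97M-V/def2-TZVP//B3LYP-D3(BJ)/def2-SVP in the gas phase.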